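Question: how high is the barrier of the cycloaddition `Cl/[CH:5]=[CH:1]\[CH:4]=[CH2:8].NC(=O)[CH:3]=[CH2:2]>>NC(=O)[C@@H:3]1[CH2:8][CH:4]=[CH:1][C@@H:5](Cl)[CH2:2]1`, and what does that figure depend on when the kind of energy is changed?

Read the structures as drawn. In the diene `[CH2:8]=[CH:4]/[CH:1]=[CH:5]\Cl` a chlorine atom sits on the terminal carbon C5, while the other terminus, C8, is a plain methylene end. In the dienophile `[CH2:2]=[CH:3]C(N)=O` the amide group sits on C3, and C2 is an unsubstituted methylene end. C8-C3 forms and C5-C2 forms. C4-C1 rises to a double bond, while C8-C4, C1-C5 and C3-C2 each drop to a single bond. The reacting atoms form a ring of six atoms at the transition state, which is endo with the diene s-cis. The product is `NC(=O)[C@@H]1CC=C[C@@H](Cl)C1`.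

The forecaster reasoned that the chlorine would leave the diene's reactivity roughly unchanged. It reasoned that the chlorine's position on the double bond would make the reactive arrangement costlier to reach. The forecaster judged the amide group to be a moderate help to the dienophile, and it expected a barrier somewhat above that of a plain diene with a simple activated alkene. For the reaction energy the forecaster argued that trading two pi bonds for two sigma bonds should release much energy.

A convention comes before any energy: energies are given in electronic energy at ωB97M-V/def2-TZVP//B3LYP-D3(BJ)/def2-SVP in the gas phase, unless something else is named, and a barrier is counted from the separated molecules. On that footing the calculation finds a 22.9 kcal/mol barrier in electronic energy above the separated molecules at ωB97M-V/def2-TZVP//B3LYP-D3(BJ)/def2-SVP in the gas phase. The blind forecast of 22.5 kcal/mol for the barrier in electronic energy above the separated molecules at ωB97M-V/def2-TZVP//B3LYP-D3(BJ)/def2-SVP in the gas phase came out 0.4 kcal/mol too low, which counts as a hit. Across the whole step, the blind forecast of -36.0 kcal/mol for the reaction energy in electronic energy between the separate, relaxed molecules of the two sides at ωB97M-V/def2-TZVP//B3LYP-D3(BJ)/def2-SVP in the gas phase came out 12.9 kcal/mol too high.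

Now the same saddle point in other kinds of energy. Going from electronic energy to electronic energy with zero-point energy at B3LYP-D3(BJ)/def2-SVP in the gas phase raises the barrier, counted from the separated molecules, by 1.9 kcal/mol. For the next kind, going from electronic energy to enthalpy at B3LYP-D3(BJ)/def2-SVP in the gas phase moves the barrier, counted from the separated molecules, by 0.9 kcal/mol, which counts as about the same. The step after that is another matter: going from electronic energy to free energy (harmonic, 1 atm) at B3LYP-D3(BJ)/def2-SVP in the gas phase raises the barrier, counted from the separated molecules, by 15.4 kcal/mol. The result is a 38.3 kcal/mol barrier in free energy (harmonic, 1 atm) above the separated molecules at ωB97M-V/def2-TZVP//B3LYP-D3(BJ)/def2-SVP in the gas phase.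

The treatment of low modes after Grimme lets each vibration's entropy lie between that of a harmonic oscillator and that of a free rotor, closer to the rotor the softer the vibration is, while zero-point energy and enthalpy stay harmonic. With it the computed value is a 38.6 kcal/mol barrier in free energy (low modes after Grimme, 1 atm) above the separated molecules at ωB97M-V/def2-TZVP//B3LYP-D3(BJ)/def2-SVP in the gas phase. What remains is the standard state, and there the harmonic treatment yields a 36.4 kcal/mol barrier in free energy (harmonic, 1 M) above the separated molecules at ωB97M-V/def2-TZVP//B3LYP-D3(BJ)/def2-SVP in the gas phase.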